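`c1ccc([N-:1][N+:4]#[CH:2])cc1.C[C:7]#[C:8]C(F)F`

Student: How high is the barrier for this ring closure, and how much does the number differ from one level of theory to another?

Tutor: Two new bonds have to be made, C2-C7 and N1-C8, and the drawing marks none as broken outright, in this step: `c1ccc([N-:1][N+:4]#[CH:2])cc1.C[C:7]#[C:8]C(F)F>>C[c:7]1[cH:2][n:4][n:1](-c2ccccc2)[c:8]1C(F)F`. Read the left side atom by atom. C2 is the carbon that carries one hydrogen and is bound to N4; N4 carries the formal plus charge and is bound to N1; N1 carries the formal minus charge and the phenyl ring. In the alkyne, C7 bears the methyl group and C8 the difluoromethyl group. Join C2 to C7 and N1 to C8, and a five-membered ring closes, made of C2, N4, N1, C8 and C7. The step drawn here, read from left to right, is a 1,3-dipolar cycloaddition of a nitrile imine to an alkyne.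

The saddle point of this step, where the reacting atoms form a ring of five atoms, and the minima on both sides were optimised at B3LYP-D3(BJ)/def2-SVP in the gas phase; every other level is a single point on those geometries. So your question splits up. What does going to each other level do to the barrier? What is the barrier at each of them? And how large is the reaction energy at each? Unless the sentence names something else, read every energy as electronic energy at B3LYP-D3(BJ)/def2-SVP in the gas phase and every barrier as measured from the complex of the two partners.

Start with the dispersion term on its own: at B3LYP-D3(BJ)/def2-SVP, in electronic energy, the D3(BJ) dispersion term moves the barrier, counted from the complex of the two partners, by 0.6 kcal/mol: the two values count as about the same. The next level keeps the basis set and brings another functional: from B3LYP-D3(BJ)/def2-SVP to ωB97X-D/def2-SVP//B3LYP-D3(BJ)/def2-SVP the barrier, counted from the complex of the two partners, rises by 2.8 kcal/mol; both barriers are in electronic energy in the gas phase. Three levels remain, each with a second basis set, and we take them one functional after another. For the first, from B3LYP-D3(BJ)/def2-SVP to PBE0-D3(BJ)/def2-TZVP//B3LYP-D3(BJ)/def2-SVP the barrier, counted from the complex of the two partners, moves by 0.4 kcal/mol: the two values count as about the same; both barriers are in electronic energy in the gas phase. For the second, from B3LYP-D3(BJ)/def2-SVP to M06-2X/def2-TZVP//B3LYP-D3(BJ)/def2-SVP the barrier, counted from the complex of the two partners, rises by 3.3 kcal/mol; both barriers are in electronic energy in the gas phase. For the third, from B3LYP-D3(BJ)/def2-SVP to ωB97M-V/def2-TZVP//B3LYP-D3(BJ)/def2-SVP the barrier, counted from the complex of the two partners, rises by 2.4 kcal/mol; both barriers are in electronic energy in the gas phase.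

Now the barriers themselves, in the same sequence of levels. Our starting point is a barrier of 11.1 kcal/mol at B3LYP-D3(BJ)/def2-SVP in the gas phase, in electronic energy, above the complex of the two partners. Leaving out the dispersion term gives a barrier of 11.7 kcal/mol at B3LYP/def2-SVP//B3LYP-D3(BJ)/def2-SVP in the gas phase, in electronic energy, above the complex of the two partners. The level that keeps the basis set gives a barrier of 13.9 kcal/mol at ωB97X-D/def2-SVP//B3LYP-D3(BJ)/def2-SVP in the gas phase, in electronic energy, above the complex of the two partners. The remaining three come out as a barrier of 11.5 kcal/mol at PBE0-D3(BJ)/def2-TZVP//B3LYP-D3(BJ)/def2-SVP in the gas phase, in electronic energy, above the complex of the two partners, then a barrier of 14.4 kcal/mol at M06-2X/def2-TZVP//B3LYP-D3(BJ)/def2-SVP in the gas phase, in electronic energy, above the complex of the two partners, and finally a barrier of 13.5 kcal/mol at ωB97M-V/def2-TZVP//B3LYP-D3(BJ)/def2-SVP in the gas phase, in electronic energy, above the complex of the two partners.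

That leaves the far end of the path, with the ring closed, again in the same sequence. The calculation arrives at a reaction energy of -99.7 kcal/mol at B3LYP-D3(BJ)/def2-SVP in the gas phase, in electronic energy, between the minima at the two ends of the path. With the dispersion term left out, the figure is a reaction energy of -98.3 kcal/mol at B3LYP/def2-SVP//B3LYP-D3(BJ)/def2-SVP in the gas phase, in electronic energy, between the minima at the two ends of the path. The next level yields a reaction energy of -109.1 kcal/mol at ωB97X-D/def2-SVP//B3LYP-D3(BJ)/def2-SVP in the gas phase, in electronic energy, between the minima at the two ends of the path. Of the last three, the first gives a reaction energy of -104.1 kcal/mol at PBE0-D3(BJ)/def2-TZVP//B3LYP-D3(BJ)/def2-SVP in the gas phase, in electronic energy, between the minima at the two ends of the path. The second gives a reaction energy of -99.3 kcal/mol at M06-2X/def2-TZVP//B3LYP-D3(BJ)/def2-SVP in the gas phase, in electronic energy, between the minima at the two ends of the path. The third gives a reaction energy of -103.1 kcal/mol at ωB97M-V/def2-TZVP//B3LYP-D3(BJ)/def2-SVP in the gas phase, in electronic energy, between the minima at the two ends of the path.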